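What sits on the reacting atoms? Read it off the drawing: `C[C:10](=[O:9])[CH:5]=[C:4]=[O:3].O=[N+]([O-])c1cccc([CH:1]=[O:8])c1>>C[C:10]1=[CH:5][C:4](=[O:3])[O:8][C@H:1](c2cccc([N+](=O)[O-])c2)[O:9]1`. The step drawn here, read from left to right, is a [4+2] cycloaddition of an alpha-oxoketene with a carbonyl compound to a 1,3-dioxin-4-one.

Take the left-hand molecule, `C[C:10](=[O:9])[CH:5]=[C:4]=[O:3]`, group by group. C4 is the central carbon of the ketene: it holds O3 by a double bond and C5 by a double bond, and it carries nothing else. C5 bears one hydrogen and links the ketene unit to C10. C10 is a ketone carbon: it holds O9 by a double bond and carries a methyl group. The four atoms O9, C10, C5 and C4 make up the chain that reacts, with O9 at one end and C4 at the other.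

The second molecule, `[O:8]=[CH:1]c1cccc([N+](=O)[O-])c1`, is an aromatic aldehyde. C1 is the aldehyde carbon: it bears one hydrogen, holds O8 by a double bond, and is attached to a benzene ring with a nitro group in the meta position. C1 and O8 are the two atoms of this molecule that react.

What has to change? Two bonds form, each joining one end of the chain to one aldehyde atom: O9-C1 forms, and C4-O8 forms. The C1-O8 bond drops to a single bond. O9-C10 drops to a single bond, C5-C4 drops to a single bond, and C10-C5 rises to a double bond.

What comes out is `C[C:10]1=[CH:5][C:4](=[O:3])[O:8][C@H:1](c2cccc([N+](=O)[O-])c2)[O:9]1`, with a new six-membered ring of C1, O9, C10, C5, C4 and O8. C1 now bears two ring oxygens, its hydrogen and the nitro-substituted benzene ring, and C4 carries O3 outside the ring.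

Barriers from the complex of the two partners, in electronic energy, in the gas phase, on geometries optimised at B3LYP-D3(BJ)/def2-SVP. The barriers here count from the complex to which the two molecules first bind: at B3LYP-D3(BJ)/def2-SVP it lies 8.7 kcal/mol below them, and from them the barrier would read -2.0 kcal/mol, a negative number. The depth of the complex is no sharp number here: in a double-zeta basis close partners borrow each other's basis functions, and that lowers both the complex and the transition state by a few kcal/mol against the separated molecules. +3.8 kcal/mol: by so much this step's barrier moves from B3LYP-D3(BJ)/def2-SVP, 6.7 kcal/mol, to ωB97M-V/def2-TZVP, 10.5 kcal/mol. That move has a median of +3.2 kcal/mol in its class (248 steps computed alike) and runs from +2.1 kcal/mol to +3.8 kcal/mol in eight of ten: this step lies at the upper edge of that span. In eight of ten or more of these steps the class's median, added to the barrier at B3LYP-D3(BJ)/def2-SVP, gave the barrier at ωB97M-V/def2-TZVP to within 1.1 kcal/mol: on a next step of the class computed alike allow for that much. On this step itself 6.7 kcal/mol with the median added gives 9.9 kcal/mol, 0.6 kcal/mol from the 10.5 kcal/mol at ωB97M-V/def2-TZVP: within that allowance; with nothing added the two barriers lie 3.8 kcal/mol apart; this step is itself among the 248 steps counted.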